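In `[H]/[N:5]=[C:8](\N)N/[C:4](N)=[CH:2]/N>>N[C@:8]12N[C@@:4]1(N)[C@H:2](N)[NH:5]2`, C8-C4 and C2-N5 are the bonds to be made, and the double bonds C4-C2 and C8-N5 each drop to a single bond. In this step, as in every member of its class, a carbon-carbon bond forms, a carbon-nitrogen bond forms, a carbon-carbon double bond becomes a single bond and a carbon-nitrogen double bond becomes a single bond; the members are steps that start from one molecule, all from a public data set and recomputed here. The class takes in which changing bonds share an atom and leaves out all else in a structure; in size the members go up to 9 non-hydrogen atoms. The reactant is one open-chain molecule of three carbons and five nitrogens, with no ring drawn in it. A bridging nitrogen carrying one hydrogen links C8 to C4, and each of these two carbons holds one of the double bonds. C8 is doubly bonded to N5 and bears an amino group beside the bridge. N5 carries one hydrogen. C4 also bears an amino group beside the bridge and is doubly bonded to C2, which carries one hydrogen and an amino group. The new bond C8-C4 joins the two carbons on either side of the bridge, and the new bond C2-N5 joins the outer ends of the two double bonds. At the saddle point the reacting atoms form a ring of four atoms. The product is bicyclic: a three-membered ring of C8, C4 and the bridging nitrogen shares the C8-C4 bond with a four-membered ring of C8, C4, C2 and N5. Each of C8, C4 and C2 now has four singly bonded neighbours, and N5 has three. On geometries from B3LYP-D3(BJ)/def2-SVP throughout: electronic energies in the gas phase, with barriers from the minimum at the reactant end of the path. From B3LYP/def2-SVP to B3LYP-D3(BJ)/def2-SVP this step's barrier goes from 67.2 kcal/mol to 66.2 kcal/mol: by -1.0 kcal/mol. Over 91 steps of the class, computed alike, that change has a median of -0.4 kcal/mol; its middle eight tenths run from -1.6 kcal/mol to +0.5 kcal/mol: this step lies inside that span. In the median the class hardly moves, by -0.4 kcal/mol: what matters is the allowance; take the barrier at B3LYP/def2-SVP of a next step computed alike and add the median of its class; the barrier at B3LYP-D3(BJ)/def2-SVP should lie within 1.2 kcal/mol of that: the sum lay that near in eight of ten or more of the steps counted. If nothing is added, this step's barrier at B3LYP/def2-SVP is 1.0 kcal/mol off the one at B3LYP-D3(BJ)/def2-SVP; with the median added the sum reads 66.8 kcal/mol and misses by 0.6 kcal/mol: within the allowance. This step is itself among the 91 steps counted.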